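`Clc1ccccc1-[c:3]1[n:2][n:11][cH:6][n:4][n:8]1.C[C:10]#[CH:7]`

Take the bonds to be made, C3-C7 and C6-C10, and find them in the drawn reaction: `Clc1ccccc1-[c:3]1[n:2][n:11][cH:6][n:4][n:8]1.C[C:10]#[CH:7]>>C[C:10]1=[CH:7][C@:3]2(c3ccccc3Cl)[N:2]=[N:11][C@H:6]1[N:4]=[N:8]2`. As drawn, from left to right, this step is a Diels-Alder reaction of an azine with an alkyne.

What are you looking at on the left? One molecule is a six-membered ring of four nitrogens and two carbons, in the order C3, N2, N11, C6, N4, N8, and the other is propyne. What sits at the ring carbons? C3 carries a phenyl ring with a chlorine on the carbon next to the point of attachment, and C6 carries a hydrogen. And at the alkyne? C10 carries the methyl group, C7 a hydrogen. Which end goes where? The ring carbon with the chlorophenyl group takes the alkyne carbon with the hydrogen, in C3-C7, and the ring carbon with the hydrogen takes the alkyne carbon with the methyl group, in C6-C10.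

And what is broken? No pair of atoms bonded on the left stands apart on the right. What you find is a redrawing of the bonds that remain. C7-C10, a triple bond in propyne, is a double bond in the product. N2-N11 and N8-N4 are drawn double there, and C3-N2, C3-N8, N4-C6 and N11-C6 are drawn single. What is the product, then? A bicyclic molecule: C3 and C6 are its bridgeheads, linked by three bridges of two atoms each, and each bridge holds one double bond. The neighbours of C3 are C7, N2, N8 and the chlorophenyl ring; those of C6 are C10, N11, N4 and its hydrogen.

By reaction energy is meant the difference between the separate, relaxed molecules of the two sides; one set of geometries, optimised at B3LYP-D3(BJ)/def2-SVP, serves both levels; electronic energies in the gas phase are used throughout. This step's reaction energy is -31.2 kcal/mol at B3LYP/def2-SVP and -40.1 kcal/mol at B3LYP-D3(BJ)/def2-SVP; the shift is -8.9 kcal/mol. Within the class, over 182 counted steps, the median shift is -8.8 kcal/mol and eight of ten fall between -11.0 kcal/mol and -6.9 kcal/mol; this step, not one of those counted, lies inside that span. On a further step of the class, its reaction energy at B3LYP/def2-SVP less 8.8 kcal/mol stands for the one at B3LYP-D3(BJ)/def2-SVP; 2.2 kcal/mol is the margin, that span's farthest reach from its median; that margin is on the change of level alone. For this step the rule yields -31.2 kcal/mol less 8.8 kcal/mol, that is -40.0 kcal/mol, against -40.1 kcal/mol at B3LYP-D3(BJ)/def2-SVP; the two values lie 0.1 kcal/mol apart, inside the margin; the rule aside, 8.9 kcal/mol separates the value at B3LYP/def2-SVP from the value at B3LYP-D3(BJ)/def2-SVP.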